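`CCOC(=O)/[CH:6]=[CH:2]/[O:3][CH2:1][C:5]#[CH:7]>>CCOC(=O)[C@H:6]([CH:7]=[C:5]=[CH2:1])[CH:2]=[O:3]`

`C[Si](C)(C)O/[CH:6]=[CH:2]/[O:3][CH2:1][C:5]#[CH:7]>>C[Si](C)(C)O[C@H:6]([CH:7]=[C:5]=[CH2:1])[CH:2]=[O:3]`

The pair shown is made of two reactions of a single class: from left to right as drawn, a propargyl Claisen-type [3,3]-sigmatropic rearrangement to an allene each time.

The ethoxycarbonyl member and the trimethylsiloxy member share the same reacting chain of atoms, C6, C2, O3, C1, C5 and C7, and the same bond changes along it. On the left-hand side of each reaction stands an open chain: C6 is double-bonded to C2, C2 carries O3, O3 is joined to the methylene carbon C1, and C1 is joined to C5, which is triple-bonded to the terminal carbon C7. On the right-hand side stands an aldehyde that bears an allene: C6 carries the aldehyde carbon C2 and the allene carbon C7, and C1 is the methylene end of the allene. The new bond is C6-C7. The bond O3-C1 is gone. C2-O3 rises to a double bond, and C6-C2 drops to a single bond. C1-C5 rises to a double bond, and C5-C7, triple on the left-hand side, is double on the right-hand side. The one group that is changed sits on C6, an atom whose bonds change, on both sides of each reaction. In the ethoxycarbonyl member it is joined to C6 through its carbonyl carbon. In the trimethylsiloxy member it is joined to C6 through its oxygen, which bears a silicon atom with three methyl groups.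

The same structures, those optimised at B3LYP-D3(BJ)/def2-SVP, are used at both levels; two reaction energies within 1.0 kcal/mol of each other are too close to call; otherwise the more negative one is named as the lower; the four reaction energies are electronic energies, computed for the gas phase; both reaction energies are defined alike: the difference between the reactant and the product, each at its lowest located minimum, with the left-hand side subtracted. For the reaction energy at M06-2X/def2-TZVP the calculation returns -12.4 kcal/mol for the ethoxycarbonyl member and -21.3 kcal/mol for the trimethylsiloxy member: a difference of 8.9 kcal/mol, and the trimethylsiloxy member lies lower. The reaction energies at ωB97M-V/def2-TZVP are -15.7 kcal/mol (the ethoxycarbonyl member) and -24.2 kcal/mol (the trimethylsiloxy member), so that the trimethylsiloxy member lies 8.5 kcal/mol lower. Subtracting the ethoxycarbonyl member's reaction energy from the trimethylsiloxy member's gives the energy of a formal exchange: the trimethylsiloxy member's reaction forwards, the ethoxycarbonyl member's backwards. From M06-2X/def2-TZVP to ωB97M-V/def2-TZVP, -3.3 kcal/mol is the shift of the ethoxycarbonyl member's reaction energy and -2.9 kcal/mol that of the trimethylsiloxy member's; with its sign, the difference is -8.9 kcal/mol before and -8.5 kcal/mol after the change, 0.4 kcal/mol apart. In this class, where 79 pairs of 54 reactions are counted, the median sizes are 3.3 kcal/mol for the shift of a reaction energy and 0.3 kcal/mol for the change of a difference; in eight pairs out of ten the change stays at 0.5 kcal/mol or less; for the 70 pairs that can be ranked at M06-2X/def2-TZVP, the ranking at ωB97M-V/def2-TZVP is the same in 69, reversed in none and too close to call in 1; this pair was itself counted. Given a further pair from this class, no correction is applied: the difference at M06-2X/def2-TZVP is taken over at ωB97M-V/def2-TZVP, and eight times out of ten that misses by 0.5 kcal/mol or less; the lower member stays the lower in 69 of 70 pairs that can be ranked; for a single reaction energy the median shift is 3.3 kcal/mol, two times the difference's 0.3 kcal/mol or more; the accuracy of either level is not what these counts test. For this pair the rule is off by 0.4 kcal/mol, a miss within the 0.5 kcal/mol that covers eight pairs in ten; the trimethylsiloxy member stays the lower member, at M06-2X/def2-TZVP and at ωB97M-V/def2-TZVP.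

How often such an estimate holds was counted on some computed cases of the class; for further cases it may hold less often.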